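The question is which bonds change in `C[c:3]1[n:10][n:8][cH:1][n:2][n:5]1.C[Se][CH:11]=[CH2:6]>>C[Se][C@H:11]1[C@H:1]2[N:8]=[N:10][C@:3](C)([N:5]=[N:2]2)[CH2:6]1`, and what barrier this step has in two kinds of calculation. The step drawn here, read from left to right, is a Diels-Alder reaction of an azine with an alkene. The bonds to be made are C3-C6 and C1-C11, and each joins a ring carbon of the azine to a carbon of the alkene. Nothing in the drawing breaks outright: no atom leaves either molecule, and the other seven changes are changes of bond order.

The azine `C[c:3]1[n:10][n:8][cH:1][n:2][n:5]1` is a tetrazine, a six-membered ring that reads round as C3, N10, N8, C1, N2, N5. Its four nitrogen atoms stand in two adjacent pairs, and its two carbon atoms stand opposite each other. C3 carries a methyl group and C1 carries a hydrogen atom. The alkene `[CH2:6]=[CH:11][Se]C` is methyl vinyl selenide: C11 carries a hydrogen atom and a selenium atom, the selenium bears a methyl group, and C6 is a methylene end. C6 joins C3 and C11 joins C1, so the selenium-bearing carbon bonds to the ring carbon with the hydrogen, and the methylene end bonds to the ring carbon with the methyl group.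

In the azine, C3-N5, C3-N10, N2-C1 and N8-C1 each drop to a single bond, and N5-N2 and N10-N8 each rise to a double bond. In the alkene, C6-C11 drops to a single bond. The product `C[Se][C@@H:11]1[CH2:6][C@:3]2(C)[N:10]=[N:8][C@H:1]1[N:2]=[N:5]2` is bicyclic, with C1 and C3 as its bridgeheads and three two-atom bridges between them: N8 and N10, N2 and N5, and C11 and C6. C1 now bears its hydrogen atom, C11, N2 and N8; C3 now bears its methyl group, C6, N5 and N10.

On geometries from B3LYP-D3(BJ)/def2-SVP throughout: electronic energies in the gas phase, with barriers from the separated molecules. This step's barrier is 20.5 kcal/mol at B3LYP/def2-SVP and 9.8 kcal/mol at B3LYP-D3(BJ)/def2-SVP: it moves by -10.7 kcal/mol. The 221 steps of its class computed alike show -10.9 kcal/mol in the median for that change, eight of ten between -12.2 kcal/mol and -9.5 kcal/mol: this step lies inside that span. What to allow for on a next step of this class computed alike: 1.4 kcal/mol around the barrier at B3LYP/def2-SVP with the class's median added, as in eight of ten or more of these steps. On this step itself 20.5 kcal/mol with the median added gives 9.6 kcal/mol, 0.2 kcal/mol from the 9.8 kcal/mol at B3LYP-D3(BJ)/def2-SVP: within that allowance.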